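`CO/[CH:2]=[CH:7]\[CH:3]=[CH2:8].O=[N+]([O-])[CH:1]=[CH2:4]`

Two carbon-carbon bonds have to be made in this step: C8-C1 forms and C2-C4 forms. No bond is broken outright. C8-C3, C7-C2 and C1-C4 each drop to a single bond, and C3-C7 rises to a double bond. The partners are the methoxy-substituted diene `C=C/C=C\OC` and the nitroalkene `C=C[N+](=O)[O-]`, and the whole change reads `CO/[CH:2]=[CH:7]\[CH:3]=[CH2:8].O=[N+]([O-])[CH:1]=[CH2:4]>>CO[C@H:2]1[CH:7]=[CH:3][CH2:8][C@H:1]([N+](=O)[O-])[CH2:4]1`. The methoxy group stands on C2 and the nitro group on C1. In the product `CO[C@H:2]1[CH:7]=[CH:3][CH2:8][C@H:1]([N+](=O)[O-])[CH2:4]1` the carbon that bears the methoxy group is joined to the unsubstituted methylene carbon C4, while the carbon that bears the nitro group is joined to the former diene terminus C8. At the saddle point the reacting atoms form a ring of six atoms, and the approach is endo.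

What can be asked of this one saddle point? How high does it stand above the two partners taken apart? And how does that height depend on the level at which the same geometries are evaluated, and on the medium placed around them?

A height has a meaning only once its convention is fixed. In what follows the level is ωB97M-V/def2-TZVP//B3LYP-D3(BJ)/def2-SVP in the gas phase and the energies are given in electronic energy, unless something else is named; a barrier is counted from the separated molecules. Under that convention the calculation gives a barrier in electronic energy above the separated molecules at ωB97M-V/def2-TZVP//B3LYP-D3(BJ)/def2-SVP in the gas phase that comes to 18.8 kcal/mol.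

This value is one of five obtained for the same set of structures. Set side by side, on the geometries optimised at B3LYP-D3(BJ)/def2-SVP, the saddle point's and those of the minima on both sides, the barrier in electronic energy above the separated molecules in the gas phase comes to 11.7 kcal/mol at B3LYP-D3(BJ)/def2-SVP, 17.4 kcal/mol at M06-2X/def2-TZVP, 9.8 kcal/mol at PBE0-D3(BJ)/def2-SVP, 20.3 kcal/mol at ωB97X-D/def2-TZVP and 18.8 kcal/mol at ωB97M-V/def2-TZVP.

Each alternative can also be referred to the level at which the geometries themselves were optimised. For the first of them, in electronic energy in the gas phase, the change from B3LYP-D3(BJ)/def2-SVP to M06-2X/def2-TZVP//B3LYP-D3(BJ)/def2-SVP raises the barrier, counted from the separated molecules, by 5.7 kcal/mol. With the second, in electronic energy in the gas phase, the change from B3LYP-D3(BJ)/def2-SVP to PBE0-D3(BJ)/def2-SVP//B3LYP-D3(BJ)/def2-SVP lowers the barrier, counted from the separated molecules, by 1.8 kcal/mol. For the third, in electronic energy in the gas phase, the change from B3LYP-D3(BJ)/def2-SVP to ωB97X-D/def2-TZVP//B3LYP-D3(BJ)/def2-SVP raises the barrier, counted from the separated molecules, by 8.6 kcal/mol. These are differences between descriptions of one stationary point; the data give no ground for choosing among them, and none is attempted in this discussion.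

The remaining variable is the medium, examined with two continuum treatments of each of two solvents. For the first solvent, going from the gas phase to a conductor-like polarizable continuum model of toluene at B3LYP-D3(BJ)/def2-SVP, in electronic energy, moves the barrier, counted from the separated molecules, by 0.1 kcal/mol, which counts as about the same. With the other treatment, going from the gas phase to the SMD (solvation model based on density) continuum model of toluene at B3LYP-D3(BJ)/def2-SVP, in electronic energy, moves the barrier, counted from the separated molecules, by 0.1 kcal/mol, which counts as about the same. Turning to the second solvent, going from the gas phase to a conductor-like polarizable continuum model of acetonitrile at B3LYP-D3(BJ)/def2-SVP, in electronic energy, moves the barrier, counted from the separated molecules, by 0.0 kcal/mol, which counts as about the same. Finally, going from the gas phase to the SMD (solvation model based on density) continuum model of acetonitrile at B3LYP-D3(BJ)/def2-SVP, in electronic energy, moves the barrier, counted from the separated molecules, by 0.4 kcal/mol, which counts as about the same.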